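`C1CC[S:1]C1.C1CC1[CH2:3][Br:8]`

The sulfide on the left is a saturated ring of five atoms. Its sulfur, S1, has a methylene group on each side and carries no charge as drawn. The other partner has one methylene carbon, C3, with Br8 on one side and a cyclopropyl ring on the other. The reaction as drawn is `C1CC[S:1]C1.C1CC1[CH2:3][Br:8]>>C1CC[S+:1]([CH2:3]C2CC2)C1.[Br-:8]`. As drawn, from left to right, this step is a bimolecular alkylation of a sulfide by an alkyl halide to a sulfonium salt. Read from the drawing, S1-C3 forms and C3-Br8 breaks, S1 ends with a positive charge and Br8 leaves as bromide. The cyclopropyl ring is intact on both sides of the arrow.

The forecaster expected the sulfur lone pair to attack C3 from the back while the bromine departs. The forecaster reasoned that neutral partners giving charged products should profit from the polar medium. It reasoned that the sulfide should be a moderately good nucleophile, so the barrier should be moderate. The forecaster thought the bent bonds of the cyclopropyl group could donate into an emerging empty orbital at C3. That donation should loosen the transition state and put C3-Br8 slightly ahead of S1-C3. The forecaster concluded that the path would run in one stage through one transition state with no intermediate. It judged that this transition state would be central.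

The numbers need a common footing: barriers are counted from the complex of the two partners; unless something else is named they are given in electronic energy, in a conductor-like polarizable continuum model of acetonitrile, at B3LYP-D3(BJ)/ma-def2-SVP (with p functions on hydrogen); the geometries were optimised in that medium too. For the bonds, bond orders are Wiberg bond orders in the IAO basis.

Watch the distance from S1 to C3 and the bond from C3 to Br8. 3% into the stretch of the path in which the bonds change, the electronic energy at B3LYP-D3(BJ)/ma-def2-SVP (with p functions on hydrogen) in a conductor-like polarizable continuum model of acetonitrile stands at 4.7 kcal/mol above the complex of the two partners; S1-C3 is 3.17 Å long (bond order 0.03), C3-Br8 is 2.16 Å long (0.83).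

Where does the transition state lie on this stretch? The transition state comes at 46% of the stretch of the path in which the bonds change. The blind forecast that the transition state would be central holds: judged by how far the bond changes have come at the transition state, 45% on average (under 40% early, over 60% late), the transition state is central; the per cent of the stretch says where it lies on the way, which is another measure. As to the shape of the path, the blind forecast that the path would run in one stage holds: the path has a single stage. The forecast that C3-Br8 would change before S1-C3 along the path stays open: the calculation does not settle it.

How high is the climb? The calculation gives an 18.4 kcal/mol barrier in electronic energy above the complex of the two partners at ωB97M-V/def2-TZVP//B3LYP-D3(BJ)/ma-def2-SVP (with p functions on hydrogen) in a conductor-like polarizable continuum model of acetonitrile. The path itself carries a 12.0 kcal/mol barrier in electronic energy above the complex of the two partners at B3LYP-D3(BJ)/ma-def2-SVP (with p functions on hydrogen) in a conductor-like polarizable continuum model of acetonitrile. The blind forecast of 22.0 kcal/mol for the barrier in electronic energy above the complex of the two partners at B3LYP-D3(BJ)/ma-def2-SVP (with p functions on hydrogen) in a conductor-like polarizable continuum model of acetonitrile lies 10.0 kcal/mol over the calculated value.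

Back to S1-C3 and C3-Br8. 99% into the stretch of the path in which the bonds change, the electronic energy at B3LYP-D3(BJ)/ma-def2-SVP (with p functions on hydrogen) in a conductor-like polarizable continuum model of acetonitrile stands at 1.6 kcal/mol below the complex of the two partners; S1-C3 is 1.99 Å long (bond order 0.86), C3-Br8 is 3.19 Å long (0.03). The point at 99% of that stretch is not the path's end: its energy stands 8.3 kcal/mol above the minimum at the product end of the path. The calculation finds a -9.9 kcal/mol reaction energy in electronic energy between the minima at the two ends of the path at B3LYP-D3(BJ)/ma-def2-SVP (with p functions on hydrogen) in a conductor-like polarizable continuum model of acetonitrile.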